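Question: for the ring closure `Fc1ccc([C:8]#[N+:4][O-:6])cc1.C[C:2](F)=[CH2:7]>>C[C@:2]1(F)[C:8](c2ccc(F)cc2)=[N:4][O:6][CH2:7]1`, say which bonds change, where on the path the transition state lies, and how high the barrier is.

Answer. Start with the groups on the reacting atoms. In `Fc1ccc([C:8]#[N+:4][O-:6])cc1` the carbon C8 carries a para-fluorophenyl ring and is triply bonded to N4, which has a formal positive charge; N4 in turn is bonded to O6, which has a formal negative charge. In `C[C:2](F)=[CH2:7]` the carbon C2 carries a methyl group and a fluorine atom, while C7 is an unsubstituted methylene end. The product `C[C@:2]1(F)[C:8](c2ccc(F)cc2)=[N:4][O:6][CH2:7]1` is a ring of five atoms in which C2 has become a carbon with four different neighbours: the methyl group, the fluorine, C8 and C7.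

Comparing the two sides gives the bond changes. C8-C2 forms and O6-C7 forms, so the carbon end of the three-atom unit goes to the substituted carbon of the alkene, and the oxygen end goes to the methylene carbon. C8-N4 drops to a double bond, and C2-C7 drops to a single bond. At the transition state the reacting atoms C8, N4, O6, C7 and C2 form a ring of five atoms.

Three things are open. How many stages does the path have? Where on it does the transition state lie? How far have the two new bonds come at chosen points?

Two conventions are needed for what comes next: by bond order is meant the Wiberg bond order in the IAO basis, and energies are given in electronic energy at B3LYP-D3(BJ)/def2-SVP in the gas phase, unless something else is named, and a barrier is counted from the complex of the two partners.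

On the number of stages, the path has a single stage.

Now walk the path from the reactant end, watching the two distances that close the ring. According to the calculation, 24% into the stretch of the path in which the bonds change, the electronic energy at B3LYP-D3(BJ)/def2-SVP in the gas phase stands at 20.1 kcal/mol above the complex of the two partners; C8-C2 is 2.31 Å long (bond order 0.19), O6-C7 is 2.33 Å long (0.17).

The next thing to locate is the top of the profile. The computed path shows that the transition state lies at 35% of the stretch of the path in which the bonds change, and judged by how far the bond changes have come, the transition state is early. There the climb comes out as a 21.5 kcal/mol barrier in electronic energy above the complex of the two partners at B3LYP-D3(BJ)/def2-SVP in the gas phase. A single-point energy on the same geometries yields a 24.4 kcal/mol barrier in electronic energy above the complex of the two partners at ωB97M-V/def2-TZVP//B3LYP-D3(BJ)/def2-SVP in the gas phase.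

How does each new bond stand relative to its own total change? In the calculation C8-C2 is half changed at 47% of the stretch of the path in which the bonds change, and O6-C7 is half changed at 52% of that stretch.

Finally, look toward the product end, again at the two ring-closing contacts and at the energy relative to the starting complex. The optimised path has it that 75% into the stretch of the path in which the bonds change, the electronic energy at B3LYP-D3(BJ)/def2-SVP in the gas phase stands at 0.9 kcal/mol below the complex of the two partners; C8-C2 is 1.76 Å long (bond order 0.81), O6-C7 is 1.88 Å long (0.71).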